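`CC(C)(C)[S@@:2](=[O:3])[S:9][CH2:7]c1cccnc1`

A tert-butyl group sits on S2 and a pyridine ring sits on C7 in the reaction as drawn, `CC(C)(C)[S@@:2](=[O:3])[S:9][CH2:7]c1cccnc1>>CC(C)(C)[S:2][OH:3].c1cncc([CH:7]=[S:9])c1`. The step drawn here, read from left to right, is a syn elimination of a thiosulfinate over five centres, giving a thiocarbonyl compound and a sulfenic acid. In the reactant, S2 carries the tert-butyl group, a double bond to O3 and a single bond to S9, and it is drawn with a defined configuration. S9 links S2 to C7, a methylene carbon with two hydrogens, one of them H7. The pyridine ring is attached to C7 through a ring carbon with one further ring carbon between it and the ring nitrogen. H7 leaves C7 and passes to O3: the H7-C7 bond breaks and the H7-O3 bond forms. The S9-S2 bond breaks in the same step. C7-S9 rises to a double bond and S2-O3 drops to a single bond. At the saddle point the reacting atoms form a ring of five atoms. The fragment with S2 is the sulfenic acid `CC(C)(C)[S:2][OH:3]`, in which O3 bears the former H7. The fragment with C7 is the thiocarbonyl compound `[S:9]=[CH:7]c1cccnc1`, with S9 as its thiocarbonyl sulfur. No structure was relaxed in a solvent model: each such model acts on the gas-phase geometries as they are; as its zero a barrier has the reactant at its lowest located minimum; the level is B3LYP-D3(BJ)/def2-SVP throughout, and the kind of energy is electronic. For this step a barrier of 15.5 kcal/mol in a conductor-like polarizable continuum model of acetonitrile stands beside one of 15.0 kcal/mol in the SMD (solvation model based on density) continuum model of acetonitrile, a shift of -0.5 kcal/mol with the change of model. Taking the 96 counted steps of the class together, this change of model moves the barrier by -0.5 kcal/mol in the median; -0.7 kcal/mol to -0.3 kcal/mol covers eight of ten steps; this step belongs to those counted and lies within that span. If a further step of this class is in question, take 0.5 kcal/mol off the value in the conductor-like model of acetonitrile, and the result estimates that step's barrier in the SMD model of acetonitrile, plus or minus 0.2 kcal/mol, the span's greatest distance from the median; what the margin covers is the shift's spread among the counted steps, not a model's error. For the step at hand, 15.5 kcal/mol less 0.5 kcal/mol gives 15.0 kcal/mol, the very value computed in the SMD model of acetonitrile, to the tenth; the barrier in the conductor-like model of acetonitrile, left as it is, lies 0.5 kcal/mol from the value computed in the SMD model of acetonitrile. A basis as small as def2-SVP describes oxidised sulfur poorly. On the same geometries the more reliable ωB97M-V/def2-TZVP puts this step's gas-phase barrier 9.8 kcal/mol higher than B3LYP-D3(BJ)/def2-SVP does.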